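I begin with the groups on the reacting atoms in `CC(C)[N:3]=[N+:5]=[N-:4].COC[C:9](C)=[CH2:1]>>COC[C@:9]1(C)[N:3](C(C)C)[N:5]=[N:4][CH2:1]1`. An isopropyl group sits on N3. C9 carries a methyl group and a methoxymethyl group. C1 is a bare methylene end. N3-C9 forms, N4-C1 forms, and the product holds a ring of five atoms.

As drawn, from left to right, this step is a 1,3-dipolar cycloaddition of an azide to an alkene.

What should this cost? The forecaster assumed that the substituted centre at C9 would make the new bond there costly to form. It thought neither partner had electron-withdrawing activation. The forecaster judged an alkyl azide a poor electronic match for a simple alkene. It expected little charge stabilization from a weakly polarized azide. The forecaster concluded that the barrier would be high. As for the energy of the whole step, the forecaster reasoned that swapping two pi bonds for two sigma bonds should release energy. It thought the nitrogen-nitrogen linkages and the quaternary carbon of the ring would give some of that back.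

Now I fix my frame: the setting, unless another is named: electronic energy, ωB97M-V/def2-TZVP//B3LYP-D3(BJ)/def2-SVP, the gas phase, with a barrier measured from the separated molecules.

I start with the bare height of the saddle point. The calculation gives a barrier of 18.6 kcal/mol in electronic energy above the separated molecules at ωB97M-V/def2-TZVP//B3LYP-D3(BJ)/def2-SVP in the gas phase. The blind forecast of 25.0 kcal/mol for the barrier in electronic energy above the separated molecules at ωB97M-V/def2-TZVP//B3LYP-D3(BJ)/def2-SVP in the gas phase was 6.4 kcal/mol too high.

I move on one kind of energy at a time. Next comes a barrier of 19.8 kcal/mol in electronic energy with zero-point energy above the separated molecules at ωB97M-V/def2-TZVP//B3LYP-D3(BJ)/def2-SVP in the gas phase. Then I reach a barrier of 19.2 kcal/mol in enthalpy above the separated molecules at ωB97M-V/def2-TZVP//B3LYP-D3(BJ)/def2-SVP in the gas phase. One step on, I get a barrier of 33.2 kcal/mol in free energy (harmonic, 1 atm) above the separated molecules at ωB97M-V/def2-TZVP//B3LYP-D3(BJ)/def2-SVP in the gas phase. Changing the standard state gives a barrier of 31.3 kcal/mol in free energy (harmonic, 1 M) above the separated molecules at ωB97M-V/def2-TZVP//B3LYP-D3(BJ)/def2-SVP in the gas phase.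

The soft vibrations need a word. The treatment of low modes after Grimme places each vibration's entropy between that of a harmonic oscillator and that of a free rotor, the softer the vibration the closer to the rotor, while zero-point energy and enthalpy stay harmonic. Applying it, I have a barrier of 33.6 kcal/mol in free energy (low modes after Grimme, 1 atm) above the separated molecules at ωB97M-V/def2-TZVP//B3LYP-D3(BJ)/def2-SVP in the gas phase. The other standard state brings a barrier of 31.7 kcal/mol in free energy (low modes after Grimme, 1 M) above the separated molecules at ωB97M-V/def2-TZVP//B3LYP-D3(BJ)/def2-SVP in the gas phase.

Now I look at where the step leads. I first take a reaction energy that comes to -22.4 kcal/mol in electronic energy between the minima at the two ends of the path at B3LYP-D3(BJ)/def2-SVP in the gas phase. I then get a reaction energy that comes to -26.7 kcal/mol in electronic energy between the minima at the two ends of the path at ωB97M-V/def2-TZVP//B3LYP-D3(BJ)/def2-SVP in the gas phase. I also note a reaction energy that comes to -31.2 kcal/mol in electronic energy between the separate, relaxed molecules of the two sides at ωB97M-V/def2-TZVP//B3LYP-D3(BJ)/def2-SVP in the gas phase. The blind forecast of -22.0 kcal/mol for the reaction energy in electronic energy between the separate, relaxed molecules of the two sides at ωB97M-V/def2-TZVP//B3LYP-D3(BJ)/def2-SVP in the gas phase was 9.2 kcal/mol too high.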